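`Cl[c:5]1o[cH:3][cH:4][cH:8]1.C1CC1[CH:6]=[O:1]>>Cl[C@:5]12O[C@H:3]([CH:4]=[CH:8]1)[O:1][C@H:6]2C1CC1` shows a furan that bears chlorine next to its ring oxygen and an aldehyde whose carbonyl carbon is attached to a cyclopropyl ring. Of the carbonyl carbon and the carbonyl oxygen of the aldehyde, whose charge changes most toward negative on the way to the transition state? In the drawing C5-C6 forms and C3-O1 forms, and an oxygen-bridged bicycle results.

For the naming of the two molecules, partner A is `Cl[c:5]1[cH:8][cH:4][cH:3]o1`, which bears C3, C4, C5 and C8, and partner B is `[O:1]=[CH:6]C1CC1`, which bears O1 and C6. In the exo transition state the reacting atoms make a ring of six atoms. In the calculation, where the path begins, the two partners lie side by side in one complex.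

In e, and in the order reactant end of the path, transition state, product end, the labelled atoms bear these IAO charges, at B3LYP-D3(BJ)/def2-SVP: C5 0.12, 0.13, 0.19; C8 -0.22, -0.14, -0.15; C4 -0.19, -0.17, -0.16; C3 0.03, 0.18, 0.26; C6 0.27, 0.14, 0.08; O1 -0.39, -0.47, -0.41. C6 is the carbonyl carbon of the aldehyde, the atom that holds the cyclopropyl ring, and the largest shift toward negative charge among the labelled atoms on the way to the transition state is C6's: 0.13 e. C3 is the furan carbon next to the ring oxygen on the side that bears hydrogen, the atom that meets the carbonyl oxygen, and the largest shift toward positive charge among the labelled atoms on the way to the transition state is C3's: 0.15 e. For the chlorofuran taken as one molecule, partner A as a whole bears a net charge of +0.23 e at the transition state: it has given up that much negative charge to the other partner.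

Again reactant end, transition state, product end of the path: the Wiberg orders (IAO basis, at B3LYP-D3(BJ)/def2-SVP) of the bonds that change: C5-C6 0.00, 0.53, 0.92; C3-O1 0.01, 0.41, 0.92; C8-C4 1.24, 1.62, 1.90; C5-C8 1.59, 1.19, 0.98; C4-C3 1.65, 1.22, 0.97; C6-O1 1.88, 1.34, 0.94. A synchronicity of 1 would mean that the bonds that form or break (C5-C6 and C3-O1) have all gone through the same share of their change in bond order at the transition state; it is 0.86, and the bonds that only change their order are not counted in it. Reactant end of the path, transition state, product end: in that order, the sum of the Wiberg orders of the changing bonds that end at one atom: C6 (C5-C6 and C6-O1): 1.88, 1.87, 1.86, all three within 0.10 of each other; C3 (C3-O1 and C4-C3): 1.66, 1.63, 1.89, the transition state's neither the lowest nor the highest of the three by as much as 0.10.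

For the approach of the aldehyde group to the furan ring the calculation gives a 28.1 kcal/mol barrier in electronic energy above the separated molecules at ωB97M-V/def2-TZVP//B3LYP-D3(BJ)/def2-SVP in the gas phase.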